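`CO[c:2]1o[cH:6][cH:1][cH:4]1.C1CC1[CH:9]=[O:8]`

The ring where the bonds change has six atoms: C2, C4, C1, C6, O8 and C9, in that sequence, closing back on C2. Four of them are furan carbons and two are the aldehyde's carbonyl atoms. The whole reaction as drawn, for reference: `CO[c:2]1o[cH:6][cH:1][cH:4]1.C1CC1[CH:9]=[O:8]>>CO[C@@:2]12O[C@@H:6]([CH:1]=[CH:4]1)[O:8][C@H:9]2C1CC1`.

The furan partner is `CO[c:2]1o[cH:6][cH:1][cH:4]1`. Its ring has five members, four carbons and one oxygen. C2 is a ring carbon directly bonded to the ring oxygen; it carries the methoxy group and no hydrogen. C6 is the other carbon bonded to the ring oxygen, and it carries one hydrogen. C4 and C1 lie between them, C4 bonded to C2 and C1 bonded to C6, each with one hydrogen. The ring oxygen has no label in these notes. It stays bonded to C2 and C6 throughout.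

The other partner is cyclopropanecarbaldehyde, `C1CC1[CH:9]=[O:8]`. C9 is the carbonyl carbon, with one hydrogen and the cyclopropyl group on it, and O8 is the carbonyl oxygen. The cyclopropyl group is a three-membered carbon ring, and it stays intact.

Now the changes. C2-C9 forms, joining the methoxy-bearing carbon to the carbonyl carbon. C6-O8 forms, joining the opposite furan carbon to the carbonyl oxygen. C2-C4 drops to a single bond. C1-C6 drops to a single bond. C4-C1 rises to a double bond. C9-O8 drops to a single bond.

The product is the bridged bicycle `CO[C@@:2]12O[C@@H:6]([CH:1]=[CH:4]1)[O:8][C@H:9]2C1CC1`. C2 and C6 are the bridgeheads, linked by three bridges: the ring oxygen alone, the two carbons C4 and C1, and the pair C9 and O8. The methoxy group ends up on bridgehead C2, which now carries two oxygens. Bridgehead C6 also carries two oxygens, plus its hydrogen. The cyclopropyl group ends up on C9, in the bridge, right next to C2.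

For this reaction's class there is a card, counted over 33 reactions that we computed ourselves; as drawn, each is a hetero-Diels-Alder reaction of a diene with a heterodienophile, and each has a path that joins its two ends; all of them are computed here along the path that takes the endo approach, and pair a furan with an aliphatic aldehyde. A barrier counts from the separated molecules; all energies are electronic, at ωB97M-V/def2-TZVP//B3LYP-D3(BJ)/def2-SVP in the gas phase. Eight of ten barriers of the card lie between 14.3 kcal/mol and 28.6 kcal/mol; the median is 26.1 kcal/mol. As an estimate for a member left out, the median of the others has a mean absolute error of 4.6 kcal/mol; for 42% of the members it lies within two kcal/mol. The card's estimate for this reaction, made without it, comes to 26.1 kcal/mol. Its calculated barrier is 28.4 kcal/mol. That lies inside the span of the card's middle eight tenths. The estimate missed by 2.3 kcal/mol, too low; that is smaller than the card's mean error of 4.6 kcal/mol. At the saddle point, C2-C9: between 1.83 Å and 1.95 Å in eight of ten of the card's reactions, 1.87 Å by the card's estimate, 1.93 Å in the calculation; C6-O8: between 1.90 Å and 2.07 Å in eight of ten of the card's reactions, 1.98 Å by the card's estimate, 1.97 Å in the calculation. As judged by how far its bonds have changed, the saddle point is central.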